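Take the drawing as it stands, and ask what sits on or next to the reacting atoms: `COC(=O)[C:4](/[CH:9]=[N:5]/c1ccccc1)=[N+:2]=[N-:6]>>COC(=O)[c:4]1[cH:9][n:5](-c2ccccc2)[n:6][n:2]1`. As drawn, from left to right, this step is a ring closure of an alpha-diazoimine to a 1,2,3-triazole. What does C4 carry? The methyl ester group, on the carbon that also bears the diazo unit. Which atoms make up that unit? N2 is the inner nitrogen, with a formal plus charge, and N6 is the terminal nitrogen, with a formal minus charge. Now walk along the chain from C4 the other way. You reach C9, which carries one hydrogen, and then N5, the imine nitrogen, which carries a phenyl group. What you have in the reactant is an open chain of five atoms, with N6 at one end and N5 at the other. Keep your eye on those two ends. Which bond is new on the product side? N5-N6, and it closes the ring. Which bond is gone? The drawing shows none. And what is the product? A neutral molecule with no formal charges, whose triazole ring has five atoms, three of them nitrogen and two of them carbon. Write that ring with alternating single and double bonds, and you can read off three more changes. N5-C9 and C4-N2, double bonds in the reactant, drop to single bonds, and C9-C4, a single bond in the reactant, rises to a double bond. The level is B3LYP-D3(BJ)/def2-SVP in the gas phase, for geometries and harmonic frequencies too; both reaction energies are differences between the reactant and the product, each at its lowest located minimum, product side less reactant side; throughout this class one molecule becomes another. In electronic energy the reaction energy is -14.1 kcal/mol, with zero-point energy -12.2 kcal/mol: this step's correction comes to +1.9 kcal/mol. Zero-point energy is what vibrations hold even at absolute zero; the number of molecules stays the same, so no free motion is traded for vibration: the correction comes from vibrations that have grown stiffer or softer. Class aside, over 14,077 computed steps in which one molecule becomes another, none larger than 26 non-hydrogen atoms, around a median of 0.0 kcal/mol, four in five of the corrections lie from -0.9 kcal/mol to +1.8 kcal/mol; for any such step of a class not counted here the electronic reaction energy stands as the estimate; margin 1.8 kcal/mol. In this one class 92 steps are counted: median correction +2.1 kcal/mol, four fifths of them between +1.8 kcal/mol and +2.5 kcal/mol; this step's own correction lies inside that range. To estimate the reaction energy with zero-point energy of a further step of this class, add 2.1 kcal/mol to its electronic reaction energy and allow 0.4 kcal/mol, that range's farthest reach from its median; a margin here is on the correction alone, not on the reaction energy's own accuracy. On this step the coarser rule adds nothing: -14.1 kcal/mol against -12.2 kcal/mol computed, 1.9 kcal/mol apart, outside the coarser rule's margin of 1.8 kcal/mol. The class's rule yields -14.1 kcal/mol plus 2.1 kcal/mol, that is -12.0 kcal/mol, and leaves 0.2 kcal/mol to the computed -12.2 kcal/mol: inside the class's margin of 0.4 kcal/mol; on this step the class's rule is the closer of the two.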